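Read from the reaction `C[C@@H:9]([C:5](C=O)=[O:6])[Si:3](C)(C)C>>C/[CH:9]=[C:5](\C=O)[O:6][Si:3](C)(C)C`, the bond to be made is Si3-O6 and the bond to be broken is Si3-C9. The step drawn here, read from left to right, is a 1,3-shift of a silyl group from carbon to oxygen. The reactant `C[C@@H:9]([C:5](=[O:6])C=O)[Si:3](C)(C)C` is a neutral keto aldehyde. Its carbon chain runs from a methyl group through C9 to the ketone carbon C5 and ends in a formyl group. C9 is a stereocentre as drawn, with four different substituents: the methyl group, a hydrogen, the trimethylsilyl group attached through Si3, and C5. C5 bears O6 as its carbonyl oxygen and also carries the formyl group, which places two carbonyl groups on neighbouring carbons. Si3 is joined to three methyl groups and to C9, and O6 is joined to C5 alone.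

The product `C/[CH:9]=[C:5](\C=O)[O:6][Si:3](C)(C)C` is an isomer of the reactant and is also neutral. It is a silyl enol ether that keeps the formyl group. Si3 still holds its three methyl groups, and its fourth neighbour is now O6 in place of C9. O6 therefore links Si3 to C5 and has two neighbours. The drawn bonds of the skeleton change with this shift of the silyl group. C9-C5 rises to a double bond. C5-O6 drops to a single bond. C9 now carries the methyl group, a hydrogen and the double bond to C5, and the stereocentre of the reactant is gone. The new double bond is drawn with a defined geometry, with the methyl group on C9 and the formyl group on C5 on the same side. The carbon skeleton is the same on both sides of the reaction, and the formyl group is drawn alike in both structures. The reacting atoms are Si3, O6, C5 and C9. Beside them stand the three methyl groups on Si3, the methyl group and the hydrogen on C9, and the formyl group on C5.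

How far a bond has come means the share that it has made of its change in Wiberg bond order between the path's two ends; energies are electronic, at B3LYP-D3(BJ)/def2-SVP, in the gas phase, counted from the minimum at the reactant end of the path. This step's barrier is 31.7 kcal/mol and its reaction energy -15.4 kcal/mol. The saddle point in numbers: Si3-O6 2.05 Å (bond order 0.36) and Si3-C9 2.29 Å (bond order 0.35). There the two forming and breaking bonds have come 51% of their way on the mean; in its class, 171 steps computed alike, the median is 54% and eight of ten lie between 52% and 55%: this step lies at the lower edge of that span, within a point of its end. These steps split at their median reaction energy, -7.8 kcal/mol: the more downhill half has its saddle points at a median of 53%, the other half at 55%: in this class the bonds have come less far at the saddle points of the more downhill steps; this step is of the more downhill half. Three classes, computed alike and ordered by their median reaction energies, each with that median and, behind it, the median of how far the bonds have come at its saddle points: a Diels-Alder reaction, 3,936 steps: -35.1 kcal/mol, 35%; a Diels-Alder reaction of a 2-pyrone with an alkyne, 375 steps: -32.2 kcal/mol, 33%; this step's class, 171 steps: -7.8 kcal/mol, 54%. Within 2 points of the median of this step's class: there lie eight of ten or more of its steps, and so much a next step of the class has to allow for; less far the more downhill that next step is.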